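`[N-:1]=[N+:6]=[O:7].COC(OC)[CH:4]=[C:2](C)C`

In the alkene, two methyl groups sit on C2, and its other end, C4, carries one hydrogen and a carbon bearing two methoxy groups. In the partner, a chain of three atoms runs from N1, with a formal negative charge, through N6, with a formal positive charge, to O7, which carries no formal charge. The step as drawn is `[N-:1]=[N+:6]=[O:7].COC(OC)[CH:4]=[C:2](C)C>>COC(OC)[C@H:4]1[N:1]=[N:6][O:7][C:2]1(C)C`.

Which bonds have to change? Two bonds form: O7-C2 and N1-C4. C2-C4 drops to a single bond, and O7-N6 drops to a single bond. The two ends of the chain join the two alkene carbons, so a ring of five atoms closes. In the product, O7 stands on C2 beside the two methyl groups, and N1 stands on C4 beside the carbon with the two methoxy groups.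

As drawn, from left to right, this step is a 1,3-dipolar cycloaddition of nitrous oxide to an alkene.

How high is the saddle point on the way to that ring, and what does a single figure for it stand for? An energy needs its terms stated. Unless something else is named, barriers are counted from the complex of the two partners and given in electronic energy, in the gas phase, at ωB97M-V/def2-TZVP//B3LYP-D3(BJ)/def2-SVP. On those terms the calculation arrives at a barrier of 31.4 kcal/mol at ωB97M-V/def2-TZVP//B3LYP-D3(BJ)/def2-SVP in the gas phase, in electronic energy, above the complex of the two partners.

Does that figure stay put when the structures stay and only the level of the energy changes? Level after level on the same structures (the saddle point and the minima on both sides, from B3LYP-D3(BJ)/def2-SVP), the barrier in electronic energy above the complex of the two partners in the gas phase reads 27.4 kcal/mol at B3LYP-D3(BJ)/def2-SVP, 30.5 kcal/mol at M06-2X/6-31G(d), 27.6 kcal/mol at PBE0-D3(BJ)/def2-SVP, 30.9 kcal/mol at ωB97X-D/6-311+G(d,p) and 31.4 kcal/mol at ωB97M-V/def2-TZVP.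

How far does each level stand from the one that produced the geometries? Three comparisons answer this. For the first, in electronic energy in the gas phase, the change from B3LYP-D3(BJ)/def2-SVP to M06-2X/6-31G(d)//B3LYP-D3(BJ)/def2-SVP raises the barrier, counted from the complex of the two partners, by 3.1 kcal/mol. For the second, in electronic energy in the gas phase, the change from B3LYP-D3(BJ)/def2-SVP to PBE0-D3(BJ)/def2-SVP//B3LYP-D3(BJ)/def2-SVP moves the barrier, counted from the complex of the two partners, by 0.2 kcal/mol: the two values count as about the same. For the third, in electronic energy in the gas phase, the change from B3LYP-D3(BJ)/def2-SVP to ωB97X-D/6-311+G(d,p)//B3LYP-D3(BJ)/def2-SVP raises the barrier, counted from the complex of the two partners, by 3.5 kcal/mol.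

What happens to the barrier when a continuum surrounds the molecules? Two solvents come in here, each in two models, making four cases. In the first case, at B3LYP-D3(BJ)/def2-SVP, in electronic energy, a conductor-like polarizable continuum model of acetonitrile in place of the gas phase lowers the barrier, counted from the complex of the two partners, by 1.1 kcal/mol. In the second, at B3LYP-D3(BJ)/def2-SVP, in electronic energy, the SMD (solvation model based on density) continuum model of acetonitrile in place of the gas phase lowers the barrier, counted from the complex of the two partners, by 1.5 kcal/mol. In the third, at B3LYP-D3(BJ)/def2-SVP, in electronic energy, a conductor-like polarizable continuum model of toluene in place of the gas phase moves the barrier, counted from the complex of the two partners, by 0.6 kcal/mol: the two values count as about the same. In the fourth, at B3LYP-D3(BJ)/def2-SVP, in electronic energy, the SMD (solvation model based on density) continuum model of toluene in place of the gas phase moves the barrier, counted from the complex of the two partners, by 0.5 kcal/mol: the two values count as about the same.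

Where does the step lead once the ring has closed?

The step shows a -1.2 kcal/mol reaction energy at B3LYP-D3(BJ)/def2-SVP in the gas phase, in electronic energy, between the minima at the two ends of the path. The same step carries a -7.6 kcal/mol reaction energy at ωB97M-V/def2-TZVP//B3LYP-D3(BJ)/def2-SVP in the gas phase, in electronic energy, between the minima at the two ends of the path.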